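Which bonds have to be made and which broken, atom label by atom label? Read them off this drawing with me: `C[c:10]1[n:11][n:6][cH:7][n:8][n:4]1.O=C/[CH:1]=[CH:2]/C(F)(F)F>>C[C@:10]12[N:11]=[N:6][C@H:7]([N:8]=[N:4]1)[C@H:2](C(F)(F)F)[C@H:1]2C=O`. As drawn, from left to right, this step is a Diels-Alder reaction of an azine with an alkene.

Two bonds are new on the product side: C10-C1 and C7-C2. And what is gone? No pair of atoms comes apart, and nothing leaves on this step.

Now look at the left side, where you have two molecules. The azine is a six-membered ring of four nitrogens and two carbons: walk round it and you meet C10, N11, N6, C7, N8 and N4. What sits on the two ring carbons? C10 carries a methyl group, C7 a hydrogen. The alkene is a chain of four carbons with its double bond at C1-C2. C1 carries a hydrogen and an aldehyde group, C2 a hydrogen and a trifluoromethyl group, and you see those two groups drawn trans across the double bond.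

What do you find on the right? One molecule, a bicyclic cage. C10 and C7 are its bridgeheads, joined by three bridges of two atoms each: N11 and N6, N4 and N8, C1 and C2. What has become of the drawn bonds? C1-C2 drops to a single bond. N4-N8 rises to a double bond, and N11-N6 rises to a double bond. C10-N4, C10-N11, N8-C7 and N6-C7 each drop to a single bond. The four ring carbons of the product, C10, C7, C1 and C2, are drawn as stereocentres.

A reaction energy is the difference between the separate, relaxed molecules of the two sides; one set of geometries, optimised at B3LYP-D3(BJ)/def2-SVP, serves both levels; electronic energies in the gas phase are used throughout. The reaction energy of this step is -19.9 kcal/mol at B3LYP-D3(BJ)/def2-SVP, -22.9 kcal/mol at ωB97M-V/def2-TZVP: the reaction energy shifts by -3.0 kcal/mol. Within the class, over 586 counted steps, the shift has a median of -3.8 kcal/mol, eight of ten from -5.1 kcal/mol to -2.7 kcal/mol; this step is among those counted and lies inside that span. On a further step of the class, the estimate of the reaction energy at ωB97M-V/def2-TZVP is the value at B3LYP-D3(BJ)/def2-SVP less 3.8 kcal/mol, with a margin of 1.3 kcal/mol, that span's farthest reach from its median; it is the shift's spread that the margin measures: how near either level comes to the true value is another matter. For this step the rule yields -19.9 kcal/mol less 3.8 kcal/mol, that is -23.7 kcal/mol; the calculation at ωB97M-V/def2-TZVP has -22.9 kcal/mol; the two values lie 0.8 kcal/mol apart, inside the margin.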